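`Cl[C:9]#[N+:7][N-:2]c1ccccc1.C[C:4](C)=[CH2:8]`

Both reactions start from the same molecule, `Cl[C:9]#[N+:7][N-:2]c1ccccc1`. It has a chlorine on C9, a formal plus charge on N7, a formal minus charge on N2 and a phenyl ring on N2. In both reactions its ends C9 and N2 meet the two carbons of an alkene, C4 and the methylene end C8. The drawn change is also shared: `Cl[C:9]#[N+:7][N-:2]c1ccccc1.C[C:4](C)=[CH2:8]>>C[C:4]1(C)[C:9](Cl)=[N:7][N:2](c2ccccc2)[CH2:8]1`. Two bonds form, C9-C4 and N2-C8, while C9-N7 drops from a triple to a double bond and C4-C8 drops to a single bond. The atoms C4, C9, N7, N2 and C8 end up in a ring of five.

Where do the two reactions part? The alkene of the methyl member is `[CH2:8]=[C:4](C)C`, and that of the methoxy member is `[CH2:8]=[C:4](C)OC`. C4 carries a methyl group in both. Its second substituent is the one change: a methyl group in one member, a methoxy group in the other. The varied group therefore sits directly on an atom that takes on a new bond, and C8 stays a methylene end throughout.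

What does this exchange on C4 do to the barrier? What follows is electronic energy at ωB97M-V/def2-TZVP on geometries from B3LYP-D3(BJ)/def2-SVP in the gas phase, with each barrier counted from the separated molecules, wherever nothing else is named. In the calculation, going from the methyl member to the methoxy member raises the barrier in electronic energy above the separated molecules at ωB97M-V/def2-TZVP//B3LYP-D3(BJ)/def2-SVP in the gas phase by 2.0 kcal/mol, from 5.6 kcal/mol to 7.6 kcal/mol.

Where on the path does the transition state stand? For the bonds involved, the bond orders are of Wiberg's kind, in the IAO basis, at B3LYP-D3(BJ)/def2-SVP. In the optimised structures, the transition state is early in both members.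

The bond to ask about next is C9-C4, which ends on the carbon bearing the varied group. Then comes N2-C8, at the other carbon of the alkene. How far has each of the two come at the transition state, and how evenly do they change? The two members are about the same in the mean share of their change in bond order that the two forming bonds have made, the share of its change in bond order that C9-C4 has made, the share of its change in bond order that N2-C8 has made and the synchronicity, all at the transition state.

Where does the step end? The methyl member ends at `C[C:4]1(C)[CH2:8][N:2](c2ccccc2)[N:7]=[C:9]1Cl`, with two methyl groups on C4. The methoxy member ends at `CO[C@@:4]1(C)[CH2:8][N:2](c2ccccc2)[N:7]=[C:9]1Cl`, with a methyl group and a methoxy group on C4. For these two ends, the reaction energy in electronic energy between the separate, relaxed molecules of the two sides at ωB97M-V/def2-TZVP//B3LYP-D3(BJ)/def2-SVP in the gas phase for the methoxy member, -71.1 kcal/mol, is higher than that for the methyl member, -75.9 kcal/mol.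

One question remains: what do the two barriers look like with the energies taken from the method that supplied the geometries? Read that way, the barrier in electronic energy above the separated molecules at B3LYP-D3(BJ)/def2-SVP in the gas phase for the methyl member, 1.1 kcal/mol, is lower than that for the methoxy member, 2.7 kcal/mol.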